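What the forecaster could see was the drawn structures and the bonds that change; what it could not see was any number from the calculation. The step as drawn is `Oc1ccc(Cl)c2S[C@H](CC(O)=O)[CH:9]=[C:8]([O:6][CH2:1][CH:2]=[CH2:5])c12>>c12c(ccc(c2[C:8](=[O:6])[C@@H:9]([C@@H](CC(=O)O)S1)[CH2:5][CH:2]=[CH2:1])O)Cl`. In the reactant O6 joins C8 of the ring to an allyl chain through C1, with C2 and C5 beyond it, and C8 and C9 share a double bond. In the product C5 is bonded to C9, O6 is a carbonyl oxygen on C8, and C1 is the terminal methylene of a double bond to C2. C5-C9 forms and C1-O6 breaks, while C8-C9 turns into a single bond and O6-C8 becomes a double bond. In the chain, C2-C1 becomes double and C5-C2 becomes a single bond. In kind, the step is the Claisen rearrangement of an allyl enol ether.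

The forecaster reasoned that the aryl ring on C8 should stabilise a polarised transition state. It reasoned that a weak contact from the phenol hydroxyl group to O6 would strengthen as O6 gained negative charge and ketone character. The forecaster expected the transition state to benefit from this contact more than the reactant. Against this the forecaster expected a cost because the conjugation of the enol ether with the aryl ring should be partly lost. It expected a little further cost at C9 because that ring carbon stands next to a substituted carbon. The forecaster reasoned that electron demand at O6 and the same contact should stretch C1-O6 somewhat beyond the parent value. It expected C5-C9 to stay long because C9 should be a more hindered ring carbon.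

The neural network potential OrbMol v2 produced both energies and geometries. The scale is gas-phase electronic energy, from the reactant-side minimum. The calculation arrives at a barrier of 23.6 kcal/mol. The blind forecast of 26.0 kcal/mol for the barrier lies 2.4 kcal/mol over the calculated value. The step as a whole comes to a reaction energy of -25.8 kcal/mol, between the minima at either end. The path began from a single initial conformer.

The geometry of the saddle point is the next question. Bond orders are of Wiberg's kind, computed with GFN2-xTB. The two bonds that form and break carry a C5-C9 bond order of 0.31 at the saddle and a C1-O6 bond order of 0.45. Within the allyl chain there is a C2-C1 bond order of 1.37 and a C5-C2 bond order of 1.55. The ring portion has a C8-C9 bond order of 1.44 and an O6-C8 bond order of 1.30.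

The lengths complete the account. The carbon-oxygen bond appears with a C1-O6 distance of 1.45 Å at the path's reactant end and C1-O6 measuring 1.90 Å at the saddle. The guess of 2.05 Å for C1-O6 is 0.15 Å longer than the calculated value. On the carbon-carbon side the optimised structures give C5-C9 measuring 1.54 Å at the product end and C5-C9 measuring 2.25 Å at the saddle point. The forecast of 2.35 Å for C5-C9 is 0.10 Å longer than the calculated value. The potential approximates ωB97M-V with def2-TZVPD. To agree with DFT on similar steps, the energy of the saddle point was lowered by three tenths of a kcal/mol. Not drawn is a hydrogen bond at all three points, from a hydroxyl hydrogen to O6.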